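In the reaction as drawn, `O=c1o[c:8](-c2ccccc2)[cH:5][cH:6][cH:9]1.CS[C:3]#[CH:4]>>CS[C:3]1=[CH:4][C@H:9]2C(=O)O[C@:8]1(c1ccccc1)[CH:5]=[CH:6]2`, a phenyl group sits on C8 of the six-membered pyrone ring and a methylthio group sits on C3 of the alkyne. The step drawn here, read from left to right, is a Diels-Alder reaction of a 2-pyrone with an alkyne. The pyrone `O=c1[cH:9][cH:6][cH:5][c:8](-c2ccccc2)o1` has a ring of five carbons and one oxygen. The ring oxygen stands between C8 and the carbonyl carbon, and the carbonyl carbon is bonded to C9. C8 therefore bears the phenyl group and the ring oxygen, while C9 bears one hydrogen and the carbonyl carbon. C5 and C6 each bear one hydrogen and link C8 to C9. The four carbons C8, C5, C6 and C9 make up the diene of the ring, and the ester group of carbonyl carbon and ring oxygen closes the ring between its two ends. The alkyne `[CH:4]#[C:3]SC` has a carbon-carbon triple bond between C3 and C4. C3 bears the methylthio group, and C4 is the terminal carbon with one hydrogen. Two bonds form: C9-C4 joins the hydrogen-bearing end of the alkyne to the carbon next to the carbonyl group, and C8-C3 joins the sulfur-bearing end to the carbon bearing the phenyl group. C4-C3 drops from a triple to a double bond. Within the diene, C6-C5 rises to a double bond, while C9-C6 and C5-C8 each drop to a single bond. The product `CS[C:3]1=[CH:4][C@@H:9]2[CH:6]=[CH:5][C@@:8]1(c1ccccc1)OC2=O` is bicyclic: a new six-membered carbon ring runs through C8, C3, C4, C9, C6 and C5, and the ester group bridges C8 and C9. C8 now bears the phenyl group, the ring oxygen, C3 and C5, and C9 bears one hydrogen, the carbonyl carbon, C4 and C6. In this class two molecules meet at the saddle point; level, geometries and harmonic frequencies: B3LYP-D3(BJ)/def2-SVP, gas phase; both barriers count from the separated molecules. Zero-point energy is what a molecule's vibrations keep at absolute zero; a barrier takes in its change from starting point to saddle point. A correction of +0.6 kcal/mol leads from 15.8 kcal/mol in electronic energy to 16.4 kcal/mol with zero-point energy. Four in five of 157 counted reactions of the class show a correction from +0.5 kcal/mol to +1.0 kcal/mol, median +0.7 kcal/mol. For a further reaction of the class: its electronic barrier plus 0.7 kcal/mol, margin 0.3 kcal/mol: enough in at least four of five counted reactions. 15.8 kcal/mol plus 0.7 kcal/mol makes 16.5 kcal/mol; computed: 16.4 kcal/mol; the gap, 0.1 kcal/mol, lies inside the margin.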